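I start at the reactant end of the path. There is one molecule and one step to follow: `C[C@@:5]1(c2ccc([N+](=O)[O-])cc2)[CH:7]=[CH:6][O:1]1>>C/[C:5](c1ccc([N+](=O)[O-])cc1)=[CH:7]/[CH:6]=[O:1]`. I read the left side with care. The reactant has a four-membered ring. Its members are O1, C5, C7 and C6. Going round it, O1 is bonded to C5 and to C6, C6 has a double bond to C7, and C7 is bonded to C5. C5 carries a methyl group and a benzene ring, and that benzene ring has a nitro group opposite the point of attachment. C6 and C7 each carry one hydrogen. The drawing marks C5 as a stereocentre.

Now the right side. The four-membered ring is gone. The atoms stand in an open chain: C5 is double-bonded to C7, C7 is single-bonded to C6, and C6 is double-bonded to O1. The methyl group and the benzene ring stay on C5, and C5 is a stereocentre no more.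

So I write down the changes one by one. O1-C5 breaks. O1-C6 rises to a double bond. C7-C5 rises to a double bond. C6-C7 drops to a single bond. That makes one bond broken and no new bond between atoms that were apart. The other three only change their order.

The step drawn here, read from left to right, is a four-electron ring opening of a 2H-oxete.

I set down what I want to know. Where on the stretch of bond change does the transition state lie? How high is the climb from the ring to that saddle point? How many stages does the path have? And where does the open chain end up in energy against the ring?

I need my conventions fixed before any number. The level is B3LYP-D3(BJ)/def2-SVP in the gas phase and the energies are given in electronic energy, unless something else is named; a barrier is counted from the minimum at the reactant end of the path. By bond order is meant the Wiberg bond order in the IAO basis.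

O1-C5 is the one bond that breaks. It is the bond I watch. I go to a point on the climb and look at that ring bond there. 49% into the stretch of the path in which the bonds change, the electronic energy at B3LYP-D3(BJ)/def2-SVP in the gas phase stands at 20.3 kcal/mol above the minimum at the reactant end of the path; O1-C5 is 1.92 Å long (bond order 0.60).

Next I look for the top of the climb. Where does it sit? The transition state comes at 67% of the stretch of the path in which the bonds change. Judged by how far the bond changes have come, the transition state is central. And the breaking bond, on that same scale? O1-C5 reaches half of its change at 61% of the stretch of the path in which the bonds change.

How high is the top, then? The saddle point stands at a 22.4 kcal/mol barrier in electronic energy above the minimum at the reactant end of the path at B3LYP-D3(BJ)/def2-SVP in the gas phase. Beside it I set a 26.9 kcal/mol barrier in electronic energy above the minimum at the reactant end of the path at ωB97M-V/def2-TZVP//B3LYP-D3(BJ)/def2-SVP in the gas phase.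

Is there a pause anywhere on the way? The path runs in one stage.

I turn to the far side of the top and look at the same ring bond once more. 96% into the stretch of the path in which the bonds change, the electronic energy at B3LYP-D3(BJ)/def2-SVP in the gas phase stands at 15.5 kcal/mol above the minimum at the reactant end of the path; O1-C5 is 2.28 Å long (bond order 0.14). At 96% of that stretch the path is not yet at its end: the energy there lies 41.2 kcal/mol above the minimum at the product end of the path. The calculation gives a -25.7 kcal/mol reaction energy in electronic energy between the minima at the two ends of the path at B3LYP-D3(BJ)/def2-SVP in the gas phase.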